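Let us start with what is on the board. In `COC(=O)[C:2]#[N+:5][S-:6]` the ester group stands on C2, and C2 is joined by a triple bond to N5, which carries S6 at the end of the chain. N5 bears a formal positive charge and S6 a formal negative one. In `C[C:9]#[C:4]C` a triple bond joins C9 and C4, and each of these carbons carries one methyl group. Two bonds must form: C2-C9 and S6-C4. That closes the five-membered ring of `COC(=O)[c:2]1[n:5][s:6][c:4](C)[c:9]1C`, with the ester group on C2 and a methyl group on each of C9 and C4.

The saddle point and the minima on both sides are optimised at B3LYP-D3(BJ)/def2-SVP, and every other level here is a single point on those geometries. How high is the barrier at that level? What does each of the other levels do to it? And how much energy separates the two sides of the reaction? For the energies, what follows is electronic energy at B3LYP-D3(BJ)/def2-SVP in the gas phase wherever nothing else is named, with each barrier counted from the separated molecules.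

We take the other levels one at a time. On the first line of the board, set against B3LYP-D3(BJ)/def2-SVP, B3LYP/6-31G(d)//B3LYP-D3(BJ)/def2-SVP raises the barrier, counted from the separated molecules, by 6.8 kcal/mol, both in electronic energy in the gas phase. On the second line, set against B3LYP-D3(BJ)/def2-SVP, B3LYP-D3(BJ)/def2-TZVP//B3LYP-D3(BJ)/def2-SVP raises the barrier, counted from the separated molecules, by 2.5 kcal/mol, both in electronic energy in the gas phase. On the third line, set against B3LYP-D3(BJ)/def2-SVP, M06-2X/6-311+G(d,p)//B3LYP-D3(BJ)/def2-SVP raises the barrier, counted from the separated molecules, by 4.3 kcal/mol, both in electronic energy in the gas phase. On the fourth line, set against B3LYP-D3(BJ)/def2-SVP, PBE0-D3(BJ)/def2-TZVP//B3LYP-D3(BJ)/def2-SVP raises the barrier, counted from the separated molecules, by 2.1 kcal/mol, both in electronic energy in the gas phase. And on the fifth line, set against B3LYP-D3(BJ)/def2-SVP, ωB97M-V/def2-TZVP//B3LYP-D3(BJ)/def2-SVP raises the barrier, counted from the separated molecules, by 4.0 kcal/mol, both in electronic energy in the gas phase.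

Those are differences. What are the barriers themselves, with the geometry's own level at the head of the list? With the saddle point and the minima on both sides kept as optimised at B3LYP-D3(BJ)/def2-SVP, the barrier in electronic energy above the separated molecules in the gas phase comes to 9.3 kcal/mol at B3LYP-D3(BJ)/def2-SVP, 16.1 kcal/mol at B3LYP/6-31G(d), 11.8 kcal/mol at B3LYP-D3(BJ)/def2-TZVP, 13.6 kcal/mol at M06-2X/6-311+G(d,p), 11.4 kcal/mol at PBE0-D3(BJ)/def2-TZVP and 13.3 kcal/mol at ωB97M-V/def2-TZVP.

Now the two sides of the reaction, in a fresh column. We open it with a reaction energy of -82.5 kcal/mol in electronic energy between the separate, relaxed molecules of the two sides at B3LYP-D3(BJ)/def2-SVP in the gas phase. Next to it we write a reaction energy of -75.4 kcal/mol in electronic energy between the separate, relaxed molecules of the two sides at B3LYP/6-31G(d)//B3LYP-D3(BJ)/def2-SVP in the gas phase. The column continues with a reaction energy of -80.1 kcal/mol in electronic energy between the separate, relaxed molecules of the two sides at B3LYP-D3(BJ)/def2-TZVP//B3LYP-D3(BJ)/def2-SVP in the gas phase. Then comes a reaction energy of -84.1 kcal/mol in electronic energy between the separate, relaxed molecules of the two sides at M06-2X/6-311+G(d,p)//B3LYP-D3(BJ)/def2-SVP in the gas phase. We add a reaction energy of -92.4 kcal/mol in electronic energy between the separate, relaxed molecules of the two sides at PBE0-D3(BJ)/def2-TZVP//B3LYP-D3(BJ)/def2-SVP in the gas phase. The column closes with a reaction energy of -91.0 kcal/mol in electronic energy between the separate, relaxed molecules of the two sides at ωB97M-V/def2-TZVP//B3LYP-D3(BJ)/def2-SVP in the gas phase.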